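Student: If I only have the two drawn reactants, `[H]/[N:1]=[N:8]\C` and `C[NH:2][CH2:7][NH2:4]`, how high a barrier and what kind of transition state can I read out of them?

Tutor: Let me take you through how a forecaster who saw nothing but the structures went about it. The forecaster pictured a group transfer through a ring, in which the aminal would hand its amino nitrogen to one nitrogen of the diazene and its hydrogen to the other. The forecaster reasoned that moving a heavy amino group should be costly, because N2 would have to be bonded partly to both C7 and N8. It reasoned that lone pairs would repel one another as N2 approaches the diazene. The forecaster thought that the lone pair on N4 would help by pushing electron density toward C7 as N2 leaves. On balance the forecaster expected the barrier to be high. The forecaster assumed that the products would lie above the reactants, and it inferred that the transition state should look like the products. It expected C7-N2 to be strongly stretched there. The forecaster thought that the hydrogen would wait until N1 had gained negative charge, so N4-H4 should be only moderately stretched.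

Before any number, read the drawing yourself: `[H]/[N:1]=[N:8]\C.C[NH:2][CH2:7][NH2:4]>>[NH:4]=[CH2:7].C[N:8]([NH2:1])[NH:2]C`. Two bonds form, H4-N1 and N2-N8. Two bonds break, N4-H4 and C7-N2. In the products C7-N4 is drawn as a double bond and N8-N1 as a single bond. The reacting atoms N1, N8, N2, C7, N4 and H4 form a ring of six atoms at the transition state.

The RGD1 data set reports no path followed from this saddle point at a DFT level; it assigned the saddle point to this reaction with a trained classifier. The saddle point and the energies are the set's: electronic energies at B3LYP-D3/TZVP in the gas phase, each side as the set optimised it, each molecule on its own. Ours, at B3LYP-D3(BJ)/def2-SVP on the set's geometries, are the bond orders (Wiberg, IAO basis) and the IAO charges.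

Take the hydrogen to begin with. The optimised saddle point has an N4-H4 distance of 1.52 Å at the transition state, and the forecast of 1.15 Å for N4-H4 came out 0.37 Å too short. On the other side of the same hydrogen stands an H4-N1 distance of 1.13 Å. Now the amino nitrogen, which sits between C7 and N8. Toward the carbon, the geometry shows a C7-N2 distance of 1.71 Å. On that length: the forecast of 2.10 Å for C7-N2 came out 0.39 Å too long. Toward the diazene, the ring has an N2-N8 distance of 1.85 Å.

The bond orders put the same four bonds on a common scale. For the two breaking bonds, the bond order of C7-N2 at the transition state, 0.65, is larger than that of N4-H4, 0.30. For the two forming bonds, the bond order of H4-N1 at the transition state, 0.61, and that of N2-N8, 0.57, are about the same. The two bonds that only change their order show a bond order of 1.36 for C7-N4 at the transition state and a bond order of 1.37 for N8-N1.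

How far has each bond come? As shares of the whole change, N4-H4 has made 68% of its change in bond order, and H4-N1 has made 67% of its change in bond order. For the heavy atoms, N2-N8 has made 57% of its change in bond order, and C7-N2 has made 35% of its change in bond order. Over the set, the four forming and breaking bonds have made 57% of their change in bond order on average. That brings us to the look of the saddle point as a whole: the blind forecast that the transition state would be late does not hold: this is a central transition state.

The energies remain. Between the two sides, the calculation finds a reaction energy of 16.3 kcal/mol. For the way back there is a 30.6 kcal/mol reverse barrier above the separate products. In the forward direction the saddle point stands as a 46.9 kcal/mol barrier above the separate reactants; the blind forecast of 50.0 kcal/mol for the barrier came out 3.1 kcal/mol too high. A second calculation, at the more reliable ωB97M-V/def2-TZVP//B3LYP-D3(BJ)/def2-SVP and with each molecule at its lowest located minimum, gives this step a forward barrier of 54.1 kcal/mol.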